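Let us put the step on the board: `CC(c1ccc(CNC(=O)c2n(nc(C3CC3)[c:9]2[Cl:8])C)cc1)(C)C.c1cc(cc[c:4]1[O-:2])F>>N(Cc1ccc(C(C)(C)C)cc1)C(=O)c1[c:9](c(C2CC2)nn1C)[O:2][c:4]1ccc(F)cc1.[Cl-:8]`.

The substrate is built on a ring of five atoms, two of them adjacent nitrogens, and one of those nitrogens bears a methyl group. In that ring C9 carries Cl8. One ring neighbour of C9 bears the cyclopropyl group. The other bears the amide carbonyl, and the amide nitrogen carries a benzyl group with a tert-butyl group at its para position. The 4-fluorophenoxide brings O2, bonded to C4 and carrying the formal negative charge; the fluorine sits para to C4. Between the two sides, C9-O2 forms and C9-Cl8 breaks. On the right, O2 bridges C9 and C4, and Cl8 stands alone as an anion.

The change drawn is an attack of an anionic nucleophile at a halogen-bearing aromatic carbon.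

What do we want to ask of this step? How high is its saddle point? In which kind of energy do we quote that height, and from which zero do we count it? Does one saddle point carry one number or several?

We need a convention on the board: barriers count from the separate molecules, as gas-phase electronic energy, unless noted. The neural network potential OrbMol v2 supplied both geometries and energies. The step then carries a barrier of 3.8 kcal/mol in electronic energy above the separated molecules. The barrier comes from a single initial conformer.

Now we change the kind of energy, going directly to free energy. The treatment of low modes after Grimme gives each vibration an entropy between that of a harmonic oscillator and that of a free rotor, closer to the rotor the softer the vibration, and it leaves zero-point energy and enthalpy harmonic. Free energy (298 K and 1 atm, Grimme's treatment of low modes) instead of electronic energy raises the barrier measured from the separate molecules by 15.2 kcal/mol. We write down a barrier of 19.0 kcal/mol in free energy above the separated molecules.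

Where else can the zero lie? We can place the two partners in contact, in the one minimum that they form. Counting from the partners' complex instead of the separated molecules puts 29.2 kcal/mol on the electronic barrier. On the board that is a barrier of 33.0 kcal/mol in electronic energy above the complex of both partners. Beside it, for free energy, we write a barrier of 33.9 kcal/mol in free energy above the complex of both partners.

And where does the step lead? It has a reaction energy of -20.2 kcal/mol in electronic energy from one end of the path to the other, with the products together as one complex (a count from the complex of the reactants, not from the separated molecules). The potential imitates ωB97M-V with def2-TZVPD. The energy of the saddle point was lowered by three tenths of a kcal/mol, a shift fitted to DFT on steps of this kind. A hydrogen bond that is not drawn joins a hydrogen on nitrogen of the substrate to O2 at the start.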